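`[N-:8]=[N+:6]=[O:4].Fc1cc(F)cc(C[C:2]#[CH:7])c1`

What changes in this step, atom by atom, and what does each molecule become?

The ring of atoms in which the bonds change has five members, O4, N6, N8, C2 and C7, and the reaction as drawn carries each of them by its label: `[N-:8]=[N+:6]=[O:4].Fc1cc(F)cc(C[C:2]#[CH:7])c1>>Fc1cc(F)cc(C[c:2]2[n:8][n:6][o:4][cH:7]2)c1`.

The step drawn here, read from left to right, is a 1,3-dipolar cycloaddition of nitrous oxide to an alkyne.

On the left stand two molecules. Nitrous oxide is a chain of three atoms joined by double bonds: N8 at one end with a formal negative charge, N6 in the middle with a formal positive charge, and O4 at the other end. The alkyne holds the triple bond C7-C2. Its terminal carbon C7 carries a hydrogen, and C2 carries a methylene group attached to a benzene ring with two fluorines, each meta to that methylene.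

On the right stands one molecule, an oxadiazole with no formal charges. Two bonds are new on this side. O4-C7 joins the oxygen end of nitrous oxide to the carbon bearing the hydrogen, and N8-C2 joins the nitrogen end to the carbon bearing the methylene group. No bond is drawn as broken: O4-N6 and N6-N8, double on the left, and C7-C2, triple on the left, are all bonds of the new ring on the right.

Throughout this class two molecules become one; everything here is at B3LYP-D3(BJ)/def2-SVP in the gas phase, the geometries and harmonic frequencies too; a reaction energy here is the product side's energy less the reactant side's, taken between the separate, relaxed molecules of the two sides; each species counts as an ideal gas at 1 atm, 298.15 K. For this step the calculation gives a reaction energy of -44.7 kcal/mol in electronic energy and of -30.1 kcal/mol in free energy: its correction is +14.6 kcal/mol. By itself the entropy term is +12.1 kcal/mol: of two molecules' translation and rotation only one molecule's is left in the product; the rest of the correction, +2.5 kcal/mol, is zero-point energy and thermal enthalpy. Over all 22,021 computed steps in which two molecules become one, whatever their class, none larger than 28 non-hydrogen atoms, the median correction is +18.1 kcal/mol, four in five from +16.1 kcal/mol to +19.7 kcal/mol; for a similar step of a class not counted here: add 18.1 kcal/mol to its electronic reaction energy; margin 2.0 kcal/mol. The margin is too narrow for some kinds of joining, though, whose correction is only about 15 kcal/mol. In this one class 56 steps are counted: median correction +15.6 kcal/mol, four fifths of them between +14.5 kcal/mol and +16.6 kcal/mol; the step told here stands inside that range. On a further step of the class the estimate of the reaction energy in free energy is its electronic reaction energy plus 15.6 kcal/mol, give or take 1.1 kcal/mol, as far as that range reaches from the median; the margins told here describe the correction's spread, not the reaction energy's accuracy. Worked on this step, the rule by the count of molecules gives -26.6 kcal/mol; computed: -30.1 kcal/mol; 3.5 kcal/mol apart, outside the count's margin of 2.0 kcal/mol. Worked with the class's median, -44.7 kcal/mol plus 15.6 kcal/mol comes to -29.1 kcal/mol, 1.0 kcal/mol from the computed -30.1 kcal/mol, inside the class's margin of 1.1 kcal/mol; of the two the class's rule lands nearer.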